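`N#Cc1cccc([CH2:9][CH2:6][O:3][CH:1]=[O:7])c1`

A benzene ring carrying a cyano group sits on C9. C9 also bears H9 and the methylene carbon C6, and C6 bears the ester oxygen O3. O3 is bonded to the formyl carbon C1, which carries the carbonyl oxygen O7. The reaction as drawn is `N#Cc1cccc([CH2:9][CH2:6][O:3][CH:1]=[O:7])c1>>N#Cc1cccc([CH:9]=[CH2:6])c1.[O:3]=[CH:1][OH:7]`.

As drawn, from left to right, this step is an ester pyrolysis (syn elimination of an acid from a carboxylic or carbonic ester).

What kind of molecule is the reactant? `N#Cc1cccc([CH2:9][CH2:6][O:3][CH:1]=[O:7])c1` is a formate ester. The two methylene carbons C9 and C6 link the benzene ring to O3, and the cyano group stands meta to this chain. Besides its two oxygens, C1 carries a hydrogen of its own, and that hydrogen stays where it is.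

Which hydrogen is transferred, and to which atom? H9 passes from C9 to the carbonyl oxygen O7: the H9-C9 bond breaks and the H9-O7 bond forms.

What happens to the rest of the ester? The C6-O3 bond breaks, so the oxygen is cut from the chain. C9-C6 rises to a double bond. O3-C1 rises to a double bond, and C1-O7 drops to a single bond.

Which atoms make up the ring at the saddle point? The reacting atoms form a ring of six atoms there: H9, C9, C6, O3, C1 and O7, in that sequence around the ring.

What comes out? Two molecules: the alkene `[CH2:6]=[CH:9]c1cccc(C#N)c1`, in which C6 is now a terminal methylene and the cyano group is untouched, and formic acid `[O:3]=[CH:1][OH:7]`, in which O7 bears the former H9 and O3 is the carbonyl oxygen.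

Both barriers are electronic energies in the gas phase, counted from the reactant at its lowest located minimum, on geometries from B3LYP-D3(BJ)/def2-SVP.

At M06-2X/def2-TZVP this step's barrier is 51.6 kcal/mol, at ωB97M-V/def2-TZVP 50.1 kcal/mol: a move by -1.5 kcal/mol.

In its class, 95 steps computed alike, the same change comes to -2.4 kcal/mol in the median and to between -2.8 kcal/mol and -1.7 kcal/mol in eight of ten: this step lies over the upper end of that span.

The barrier at M06-2X/def2-TZVP with the class's median added came within 0.7 kcal/mol of the barrier at ωB97M-V/def2-TZVP in eight of ten or more of these steps: allow for as much on a next step of the class.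

On this step itself 51.6 kcal/mol with the median added gives 49.2 kcal/mol, 0.9 kcal/mol from the 50.1 kcal/mol at ωB97M-V/def2-TZVP: outside that allowance; without the median added the miss is 1.5 kcal/mol; this step is itself among the 95 steps counted.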